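Exam question: when `C=C/C=C\OC(C)=O` joins `CC#CC#N`, which orientation of the alkyne, ortho or meta, has the lower barrier, and how do the two transition states compare?

The labelled diene is `CC(=O)O/[CH:5]=[CH:3]\[CH:8]=[CH2:2]`. The ester oxygen sits on C5, at one end of the diene, while C2 at the other end is an unsubstituted methylene end, and C3 and C8 lie between them. The labelled alkyne is `C[C:6]#[C:4]C#N`. The cyano group stands on C4 and the methyl group stands on C6.

Two bonds form on either path, and the paths differ in which alkyne carbon meets which diene end. The ortho path is `CC(=O)O/[CH:5]=[CH:3]\[CH:8]=[CH2:2].C[C:6]#[C:4]C#N>>CC(=O)O[C@@H:5]1[CH:3]=[CH:8][CH2:2][C:6](C)=[C:4]1C#N`. Here C2-C6 forms and C5-C4 forms, leaving the cyano-bearing carbon bonded to the ester-bearing carbon. The meta path is `CC(=O)O/[CH:5]=[CH:3]\[CH:8]=[CH2:2].C[C:6]#[C:4]C#N>>CC(=O)O[C@H:5]1[CH:3]=[CH:8][CH2:2][C:4](C#N)=[C:6]1C`. Here C2-C4 forms and C5-C6 forms, leaving the methyl-bearing carbon bonded to the ester-bearing carbon. Both products are rings of six atoms. On both paths C2-C8 drops to a single bond, C3-C5 drops to a single bond, C8-C3 rises to a double bond, and C6-C4 drops to a double bond.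

The forecaster reasoned that the donor oxygen on C5 would give C2 the large coefficient in the occupied frontier orbital of the diene. It reasoned that the cyano group would give C6 the large coefficient in the empty frontier orbital of the alkyne. The forecaster reasoned that the best orbital match would pair C2 with C6 and C5 with C4. The forecaster thought that the meta path would bring the methyl group against the ester group at C5, and that this would be worse electronically as well. The forecaster expected that the ortho transition state would lie below the meta one and that a clear gap would separate them.

What follows is electronic energy at ωB97M-V/def2-TZVP on geometries from B3LYP-D3(BJ)/def2-SVP in the gas phase, with each barrier counted from the separated molecules, wherever nothing else is named.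

On the heights of the two barriers, the blind forecast that the ortho path would have the lower barrier does not hold: the barrier in electronic energy above the separated molecules at ωB97M-V/def2-TZVP//B3LYP-D3(BJ)/def2-SVP in the gas phase on the ortho path, 27.3 kcal/mol, is higher than that on the meta path, 25.2 kcal/mol.

The blind forecast of 2.5 kcal/mol for the gap by which the ortho path would lie below the other, both barriers taken in electronic energy above the separated molecules at ωB97M-V/def2-TZVP//B3LYP-D3(BJ)/def2-SVP in the gas phase, came out 4.6 kcal/mol too large.

At the fork itself, the meta path is favoured over the ortho path, of the paths computed, and the barrier in electronic energy above the separated molecules at ωB97M-V/def2-TZVP//B3LYP-D3(BJ)/def2-SVP in the gas phase of the ortho path lies 2.1 kcal/mol above that of the meta path.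

The transition states come next. At each of them the reacting atoms form a ring of six atoms. On the ortho path, C2-C6 at the ortho transition state, 2.13 Å, is shorter than C5-C4, 2.46 Å. On the meta path, C5-C6 at the meta transition state, 2.19 Å, is shorter than C2-C4, 2.37 Å.

Bond orders are Wiberg bond orders in the IAO basis, at B3LYP-D3(BJ)/def2-SVP. Turning to the progress of the forming bonds, the mean share of their change in bond order that the two forming bonds have made at the meta transition state, 30%, and that at the ortho transition state, 30%, are about the same. A further measure sets the two saddle points side by side: the synchronicity at the meta transition state, 0.88, is larger than that at the ortho transition state, 0.74. As for position along the path, the transition state is early in both paths.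

The products are `CC(=O)O[C@@H]1C=CCC(C)=C1C#N` on the ortho path and `CC(=O)O[C@H]1C=CCC(C#N)=C1C` on the meta path. For the overall change between the two sides, the reaction energy in electronic energy between the separate, relaxed molecules of the two sides at ωB97M-V/def2-TZVP//B3LYP-D3(BJ)/def2-SVP in the gas phase on the meta path, -63.1 kcal/mol, and that on the ortho path, -63.4 kcal/mol, are about the same.

Finally, for the method behind the geometries, the barrier in electronic energy above the separated molecules at B3LYP-D3(BJ)/def2-SVP in the gas phase on the meta path, 19.7 kcal/mol, is lower than that on the ortho path, 21.2 kcal/mol.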